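Look with me at which groups sit on the reacting atoms in `CCO[C@@H](C)[CH:2]=[O+:1][BH3-:8]>>CCO[C@@H](C)[CH2:2][O:1][BH2:8]`. As drawn, from left to right, this step is a hydride shift from boron to carbon in the Lewis adduct of a borane and a carbonyl compound. What do you find at C2 in the reactant? You find one hydrogen, a double bond to O1, and a neighbouring stereocentre carrying a methyl group and an ethoxy group. And at O1? It bears the formal positive charge and is bonded to B8, which bears the formal negative charge and three hydrogens, H8 among them. Which bonds change? The B8-H8 bond breaks, H8 passes to C2, and the new H8-C2 bond forms. The C2-O1 bond drops to a single bond. What do you see in the product? C2 carries two hydrogens, O1 links it to B8, B8 has two hydrogens, and neither O1 nor B8 has a formal charge. As its zero a barrier has the reactant at its lowest located minimum; every structure stays as optimised in the gas phase; a solvent model changes the energy alone; the barriers told here are electronic energies, all at B3LYP-D3(BJ)/def2-SVP. In the gas phase this step's barrier is 16.1 kcal/mol; in a conductor-like polarizable continuum model of toluene it is 17.6 kcal/mol: a change of +1.5 kcal/mol. In the class as counted, 257 steps, a median shift of +1.5 kcal/mol is found, and a span of +1.1 kcal/mol to +1.9 kcal/mol for eight of ten; this step is one of the counted; it lies within that span. When a further step of the class is taken up, add 1.5 kcal/mol to the value in the gas phase, and the result estimates that step's barrier in the conductor-like model of toluene; that estimate has a margin of 0.4 kcal/mol, the span's greatest distance from the median; what the margin covers is the shift's spread among the counted steps, not a model's error. For the step at hand, 16.1 kcal/mol plus 1.5 kcal/mol gives 17.6 kcal/mol, the very value computed in the conductor-like model of toluene, to the tenth; without the 1.5 kcal/mol of the rule the gap is 1.5 kcal/mol.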